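`CO[C@H:3]1[C:8](=O)[CH:7]=[C:2]1C(=O)C(F)(F)F`

C8-C3 is the bond to be broken, and no new pair of atoms is to be joined, in `CO[C@H:3]1[C:8](=O)[CH:7]=[C:2]1C(=O)C(F)(F)F>>CO/[CH:3]=[C:2](\C(=O)C(F)(F)F)[CH:7]=[C:8]=O`. As drawn, from left to right, this step is an electrocyclic ring opening of a cyclobutenone to a vinylketene. The reactant is a four-membered carbocycle whose ring holds one ketone carbonyl and one carbon-carbon double bond. Going round it, C3 is bonded to C8, C8 to C7, C7 to C2 and C2 back to C3. C8 is the carbonyl carbon, and C7 and C2 carry the ring double bond. C3 is the one stereocentre of the reactant and bears a methoxy group and a hydrogen. C7 bears a hydrogen. C2 bears a trifluoroacetyl group, attached through its carbonyl carbon. The product is an open chain. C8-C7 rises to a double bond, which gives the ketene unit in which C8 is doubly bonded to both C7 and its oxygen. C7-C2 drops to a single bond. C2-C3 rises to a double bond, and the methoxy group on C3 now belongs to an enol ether. C3 is no longer a stereocentre: as drawn, the methoxy group stands cis to the trifluoroacetyl group across C2-C3, and trans to C7. Electronic energies in the gas phase are used throughout; the two levels differ in how the energy is computed, not in the structures: the geometries are those of B3LYP-D3(BJ)/def2-SVP; each reaction energy is taken between the reactant and the product, each at its lowest located minimum. The reaction energy of this step is -13.9 kcal/mol at B3LYP-D3(BJ)/def2-SVP, -14.1 kcal/mol at B3LYP-D3(BJ)/def2-TZVP, a shift of -0.2 kcal/mol. Within the class, over 919 counted steps, the shift has a median of -1.8 kcal/mol, eight of ten from -2.9 kcal/mol to -0.7 kcal/mol; among those counted, this step lies over that span. Given a further step of the class, the estimate of the reaction energy at B3LYP-D3(BJ)/def2-TZVP is the value at B3LYP-D3(BJ)/def2-SVP less 1.8 kcal/mol, allowing 1.1 kcal/mol (how far that span reaches from its median); the margin tells how well the one level can stand in for the other in this class, not how accurate either is. This step by the rule: -13.9 kcal/mol less 1.8 kcal/mol comes to -15.7 kcal/mol, where B3LYP-D3(BJ)/def2-TZVP gives -14.1 kcal/mol, 1.6 kcal/mol away, outside the margin.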